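`CC(C)(C)[CH:1]=[N+:8]=[N-:2].CS[CH:7]=[CH2:6]`

The bonds change within a ring of five atoms: C1, N8 and N2 of one partner, C6 and C7 of the other. The three-atom partner is `CC(C)(C)[CH:1]=[N+:8]=[N-:2]`, in which C1 carries a tert-butyl group and one hydrogen, the central N8 is drawn with a positive formal charge and the terminal N2 with a negative one. The two-atom partner is `CS[CH:7]=[CH2:6]`, an alkene whose C7 bears a methylthio group and whose C6 is an unsubstituted methylene end. The whole change is written as `CC(C)(C)[CH:1]=[N+:8]=[N-:2].CS[CH:7]=[CH2:6]>>CS[C@H:7]1[C@@H:1](C(C)(C)C)[N:8]=[N:2][CH2:6]1`. Two bonds form. C1-C7 forms between the two substituted carbon atoms. N2-C6 forms between the terminal nitrogen and the methylene end. As drawn, C1-N8 drops to a single bond and C7-C6 drops to a single bond, while N8 and N2 stay joined by a double bond in the product `CS[C@@H]1CN=N[C@@H]1C(C)(C)C`, a five-membered ring with the tert-butyl group and the methylthio group on neighbouring carbon atoms.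

The drawing leaves several things open. Does the path pass through an intermediate? Where on the path does the transition state lie? How far has each of the two new bonds come there? How high is the barrier?

Two conventions are needed for what comes next. On the bonds, the charges are IAO charges and the bond orders are of Wiberg's kind, in the IAO basis. On the energies, what follows is electronic energy at B3LYP-D3(BJ)/def2-SVP in the gas phase wherever nothing else is named, with each barrier counted from the complex of the two partners.

As to the course of the path, the path runs in one stage. On that path the transition state comes at 44% of the stretch of the path in which the bonds change, and judged by how far the bond changes have come, the transition state is early. The two new contacts at the saddle point are the next thing to look at. In the calculation, at the transition state, C1-C7 and N2-C6 are about equally far along. The climb to the saddle point comes out as a 21.3 kcal/mol barrier in electronic energy above the complex of the two partners at B3LYP-D3(BJ)/def2-SVP in the gas phase. A second treatment of the same geometries yields a 23.9 kcal/mol barrier in electronic energy above the complex of the two partners at ωB97M-V/def2-TZVP//B3LYP-D3(BJ)/def2-SVP in the gas phase.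

The path can now be followed beyond the saddle point, with attention to the two distances that close the ring and to the energy that goes with them. In the middle of the stretch the two partners are still held by long contacts: at 50% of the stretch of the path in which the bonds change the electronic energy at B3LYP-D3(BJ)/def2-SVP in the gas phase is 20.7 kcal/mol above the complex of the two partners, with C1-C7 at 2.22 Å (bond order 0.45), N2-C6 at 2.10 Å (0.46). Close to this point each new bond crosses the middle of its own change: C1-C7 reaches half of its change at 53% of the stretch of the path in which the bonds change, and N2-C6 reaches half of its change at 53% of that stretch.

What remains is the product end, where the ring atoms take up the lengths of ordinary bonds. There the quantities to read are again the carbon-carbon contact, the nitrogen-carbon contact and the energy against the starting complex. The computed path shows that at 99% of the stretch of the path in which the bonds change the electronic energy at B3LYP-D3(BJ)/def2-SVP in the gas phase is 13.5 kcal/mol below the complex of the two partners, with C1-C7 at 1.70 Å (bond order 0.91), N2-C6 at 1.57 Å (0.94).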